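`[cH:11]1[cH:3][cH:7][n:8][n:9][cH:2]1.CS/[CH:4]=[CH:5]/C>>CS[C@@H:4]1[C@@H:2]2[CH:11]=[CH:3][C@@H:7]([N:8]=[N:9]2)[C@H:5]1C`

`[cH:11]1[cH:3][cH:7][n:8][n:9][cH:2]1.C/[CH:5]=[CH:4]/C=O>>C[C@H:5]1[C@@H:7]2[CH:3]=[CH:11][C@@H:2]([N:9]=[N:8]2)[C@@H:4]1C=O`

Taken from left to right as drawn, each of the two reactions is a Diels-Alder reaction of an azine with an alkene or allene.

In the methylthio member and the formyl member alike, the left-hand side holds a six-membered ring of four carbons and two adjacent nitrogens, C2, C11, C3, C7, N8 and N9, beside an open-chain alkene with the double bond C5-C4 and a methyl group on C5. The right-hand side of each is one bicyclic molecule. Two bonds are new there: C7-C5 and C2-C4. They join the alkene carbons to the two ring carbons that flank the nitrogens, and C2 and C7 become the bridgeheads. No bond breaks outright. C5-C4 drops to a single bond. In the former ring, N8-N9 rises to a double bond, and so does C11-C3. C7-N8, N9-C2, C3-C7 and C11-C2 each drop to a single bond. The one group that is changed stands on C4: a methylthio group in the methylthio member, a formyl group in the formyl member. On the left-hand side, C4 is an alkene carbon and the group sits directly on it. On the right-hand side the group sits on that same atom, which now carries the new bond C2-C4, and C2 and C5 are its neighbours one atom away.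

A difference of 1.0 kcal/mol or less is too close to call; above that, the lower reaction energy is the more negative or less positive one; what is compared throughout is the electronic reaction energy at B3LYP-D3(BJ)/def2-SVP; one definition serves both members: right-hand side less left-hand side, taken between the separate, relaxed molecules of the two sides; structures are not part of the comparison: reactants and products are the gas-phase ones in both media.

Taken in the gas phase, the reaction energy is -6.0 kcal/mol in the methylthio member's case and -3.6 kcal/mol in the formyl member's, so that the methylthio member lies 2.4 kcal/mol lower.

In a conductor-like polarizable continuum model of acetonitrile the methylthio member shows a reaction energy of -3.0 kcal/mol, the formyl member one of 0.6 kcal/mol: the methylthio member is lower in reaction energy by 3.6 kcal/mol.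

Subtracting the methylthio member's reaction energy from the formyl member's gives the energy of a formal exchange: the formyl member's reaction forwards, the methylthio member's backwards.

Putting the conductor-like model of acetonitrile in place of the gas phase shifts the methylthio member's reaction energy by +3.0 kcal/mol and the formyl member's by +4.2 kcal/mol; the difference between the two changes by 1.2 kcal/mol, from +2.4 kcal/mol to +3.6 kcal/mol.

From 277 reactions of this class 319 pairs were formed and counted: the median sizes are 1.5 kcal/mol for the shift of a reaction energy and 0.7 kcal/mol for the change of a difference; in eight pairs out of ten the change stays at 1.3 kcal/mol or less; ranking is possible in the gas phase for 233 pairs: in the conductor-like model of acetonitrile the ranking comes out the same in 207, opposite in none, too close to call in 26; this pair is one of the pairs counted for the class.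

Given a further pair from this class, no correction is applied: the difference in the gas phase is taken over in the conductor-like model of acetonitrile, and eight times out of ten that misses by 1.3 kcal/mol or less; the lower member stays the lower in 207 of 233 pairs that can be ranked; a difference changes by 0.7 kcal/mol in the median, a reaction energy on its own shifts by 1.5 kcal/mol: at least twice as much; what is measured is the change of medium, not the error of the continuum model.

This pair's own difference changes by 1.2 kcal/mol between the two settings, within the rule's 1.3 kcal/mol; the ranking is the same both times: the methylthio member lies lower in the gas phase and in the conductor-like model of acetonitrile.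

How often such an estimate holds was counted on some computed cases of the class; for further cases it may hold less often.

With the geometries unchanged, a better level, ωB97M-V/def2-TZVP, gives a gas-phase reaction energy of -8.4 kcal/mol for the formyl member. In acetonitrile that makes -4.2 kcal/mol for the formyl member, which is downhill, not uphill.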